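`CC/[CH:8]=[CH:3]/[CH:1]=[CH2:6].N#C[C:4]#[CH:7]>>CC[C@@H:8]1[CH:3]=[CH:1][CH2:6][CH:7]=[C:4]1C#N`

`Cl/[CH:8]=[CH:3]/[CH:1]=[CH2:6].N#C[C:4]#[CH:7]>>N#C[C:4]1=[CH:7][CH2:6][CH:1]=[CH:3][C@H:8]1Cl`

Each of the two reactions drawn here, read from left to right, is a Diels-Alder reaction with an alkyne as the dienophile.

The ethyl member and the chloro member share one alkyne partner and one four-carbon diene chain. The alkyne has a triple bond between C4 and C7, with a cyano group on C4 and a hydrogen on C7. The diene chain runs C8, C3, C1, C6, with double bonds C3-C8 and C6-C1, and C6 is a methylene end. Two bonds form: C6-C7 joins the methylene end to the hydrogen-bearing alkyne carbon, and C8-C4 joins the substituted diene end to the cyano-bearing carbon. No bond breaks. C3-C8 drops to a single bond, C6-C1 drops to a single bond, and C1-C3 rises to a double bond, while C7-C4 goes from triple to double. The one group that changes stands on C8: an ethyl group in the ethyl member, a chlorine atom in the chloro member. C8 is itself a reacting atom, one that gains a bond. Each product is a six-membered ring of C8, C3, C1, C6, C7 and C4, a cyclohexadiene with double bonds C1-C3 and C7-C4, a methylene at C6, the cyano group on C4 and the changed group on C8.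

Both members' barriers are counted from the separated molecules; no structure is optimised anew in the solvent model: the geometries are the gas-phase ones; all barriers here are electronic energies from one level, B3LYP-D3(BJ)/def2-SVP; at 1.0 kcal/mol or less a gap counts as too close to call.

The barriers in the gas phase are 10.2 kcal/mol for the ethyl member and 12.7 kcal/mol for the chloro member: the two lie 2.5 kcal/mol apart, and the ethyl member has the lower barrier.

In a conductor-like polarizable continuum model of toluene, the ethyl member has a barrier of 10.1 kcal/mol and the chloro member one of 12.2 kcal/mol; the gap is 2.1 kcal/mol, and the lower barrier is the ethyl member's.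

With the change of medium the ethyl member's barrier moves by -0.1 kcal/mol and the chloro member's by -0.5 kcal/mol; the gap, the chloro member's barrier less the ethyl member's, goes from +2.5 kcal/mol to +2.1 kcal/mol: a move of 0.4 kcal/mol.

Over 210 counted pairs, made of 233 reactions of this class, a gap moves by 0.2 kcal/mol in the median where a barrier moves by 0.3 kcal/mol (sizes alone), and by 0.5 kcal/mol or less in eight pairs of ten; where the gap is called in the gas phase, in 135 pairs, the order holds in the conductor-like model of toluene in 126, turns in none and is too close to call in 9; the class's count takes in this pair too.

Turning to a further pair of the class, the gap in the conductor-like model of toluene is estimated as the gap in the gas phase, plus or minus 0.5 kcal/mol in eight cases of ten; the barriers themselves move somewhat further: 0.3 kcal/mol in the median against 0.2 kcal/mol, less than twice as far; the 0.5 kcal/mol comes from the spread of the gaps' moves and says nothing of the error of the continuum model.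

Worked on this pair: a move of 0.4 kcal/mol, within the allowance of 0.5 kcal/mol; the ethyl member has the lower barrier in the gas phase and in the conductor-like model of toluene alike: the order holds.

How often such an estimate holds was counted on some computed cases of the class; for further cases it may hold less often.

On the same geometries the more reliable ωB97M-V/def2-TZVP gives gas-phase barriers of 18.4 kcal/mol for the ethyl member and 20.4 kcal/mol for the chloro member.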